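The bromo member: `O=[C:4]=[CH:2]Br.C1COC(C[CH:5]=[O:3])O1>>O=[C:4]1[C@@H:2](Br)[C@@H:5](CC2OCCO2)[O:3]1`. The methyl member: `C[CH:2]=[C:4]=O.C1COC(C[CH:5]=[O:3])O1>>C[C@@H:2]1[C:4](=O)[O:3][C@@H:5]1CC1OCCO1`. The pair shown is made of two reactions of a single class: from left to right as drawn, a [2+2] cycloaddition of a ketene with a carbonyl compound to a beta-lactone each time. Same in both: the aldehyde `C1COC(C[CH:5]=[O:3])O1` stands on the left-hand side, with its carbonyl made of C5 and O3. Next to it stands a ketene, whose carbon chain is C2 double-bonded to C4. That partner is `O=[C:4]=[CH:2]Br` in the bromo member and `C[CH:2]=[C:4]=O` in the methyl member. Each left-hand side is two separate molecules. Each right-hand side is one molecule, a beta-lactone with a four-membered ring: `O=[C:4]1[C@@H:2](Br)[C@@H:5](CC2OCCO2)[O:3]1` for the bromo member and `C[C@@H:2]1[C:4](=O)[O:3][C@@H:5]1CC1OCCO1` for the methyl member. Reading round that ring gives C2, C4, O3, C5 and back to C2. Two bonds are new on the right-hand side of both members: C2-C5 and C4-O3. Two double bonds are gone: C2-C4 drops to a single bond, and C5-O3 drops to a single bond. The one group that changes is the substituent on C2: a bromine atom in the bromo member, a methyl group in the methyl member. On the left-hand side it sits on C2, the ketene carbon double-bonded to C4. On the right-hand side it sits on that same C2, now a ring carbon bonded to C4 and C5. A difference of 1.0 kcal/mol or less is too close to call; above that, the lower reaction energy is the more negative or less positive one; for both members the reaction energy is taken between the separate, relaxed molecules of the two sides, right-hand side less left-hand side; the same structures, those optimised in the gas phase, are used in both media; the level B3LYP-D3(BJ)/def2-SVP and electronic energy are common to the four reaction energies. In the gas phase, -37.1 kcal/mol is computed as the reaction energy of the bromo member, -35.6 kcal/mol as that of the methyl member: a difference of 1.5 kcal/mol, and the bromo member lies lower. The reaction energies in a conductor-like polarizable continuum model of toluene are -37.2 kcal/mol (the bromo member) and -35.5 kcal/mol (the methyl member); the two differ by 1.7 kcal/mol, with the bromo member the lower. The difference, the methyl member's reaction energy less the bromo member's, is itself a reaction energy: that of a formal exchange, the methyl member's reaction run forwards and the bromo member's run backwards. Putting the conductor-like model of toluene in place of the gas phase shifts the bromo member's reaction energy by -0.1 kcal/mol and the methyl member's by +0.1 kcal/mol; the difference was +1.5 kcal/mol and becomes +1.7 kcal/mol: a change of 0.2 kcal/mol. For this class the count runs over 461 pairs, which draw on 357 reactions: by size, reaction energies shift by 0.2 kcal/mol in the median and differences change by 0.2 kcal/mol; eight in ten differences change by no more than 0.4 kcal/mol; 393 pairs can be ranked in the gas phase, and in the conductor-like model of toluene the ranking is unchanged in 387, reversed in none and lost, as too close, in 6; this pair was itself counted. For a pair of the class that was not counted, the difference in the gas phase is kept as the estimate in the conductor-like model of toluene, with 0.4 kcal/mol either way covering eight cases out of ten; the lower member stays the lower in 387 of 393 pairs that can be ranked; single reaction energies are shifted no more than differences in this class: 0.2 kcal/mol against 0.2 kcal/mol in the median; the 0.4 kcal/mol reflects how the differences scatter, not how accurate the continuum model is. For this pair the rule is off by 0.2 kcal/mol, a miss within the 0.4 kcal/mol that covers eight pairs in ten; and the bromo member keeps the lower reaction energy from the gas phase to the conductor-like model of toluene.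

How often such an estimate holds was counted on some computed cases of the class; for further cases it may hold less often.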